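`C[Si](C)(C)[N:3]=[N+:6]=[N-:7].C/[CH:9]=[CH:5]/C`

Five atoms make up the ring in which the bonds change at the saddle point: N3, N6 and N7 of the azide, C5 and C9 of the alkene. The azide is `C[Si](C)(C)[N:3]=[N+:6]=[N-:7]`, with a trimethylsilyl group on N3. The alkene is `C/[CH:9]=[CH:5]/C`, with one methyl group on each of its two reacting carbons.

What has to happen to reach `C[Si](C)(C)[N:3]1[N:6]=[N:7][C@H:5](C)[C@H:9]1C`? N3-C9 forms and N7-C5 forms, and these two new bonds join the ends of the azide to the two alkene carbons. C9-C5 and N3-N6 each drop to a single bond. As drawn, the formal charges on N6 and N7 are gone in the product, and the silyl group is still on N3.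

Where do the structures come from? The saddle point and the minima on both sides of it were optimised at B3LYP-D3(BJ)/def2-SVP in the gas phase. The other four levels are single points on these structures.

How high is the barrier, and how does its value depend on the level that is named with it? One convention is needed before any energy: what follows is electronic energy at B3LYP-D3(BJ)/def2-SVP in the gas phase wherever nothing else is named, with each barrier counted from the separated molecules.

What does each of the other levels do to the barrier of the geometry's own level? With the triple-zeta basis set and another functional, going from B3LYP-D3(BJ)/def2-SVP to M06-2X/def2-TZVP//B3LYP-D3(BJ)/def2-SVP, in electronic energy in the gas phase, raises the barrier, counted from the separated molecules, by 8.5 kcal/mol. For the next one, going from B3LYP-D3(BJ)/def2-SVP to PBE0-D3(BJ)/def2-TZVP//B3LYP-D3(BJ)/def2-SVP, in electronic energy in the gas phase, raises the barrier, counted from the separated molecules, by 3.3 kcal/mol. With the basis set of the geometry kept, going from B3LYP-D3(BJ)/def2-SVP to ωB97X-D/def2-SVP//B3LYP-D3(BJ)/def2-SVP, in electronic energy in the gas phase, raises the barrier, counted from the separated molecules, by 4.1 kcal/mol. With that same functional in the triple-zeta basis set, going from B3LYP-D3(BJ)/def2-SVP to ωB97X-D/def2-TZVP//B3LYP-D3(BJ)/def2-SVP, in electronic energy in the gas phase, raises the barrier, counted from the separated molecules, by 8.1 kcal/mol.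

Which barriers stand behind these shifts? For this one saddle point, the barrier in electronic energy above the separated molecules in the gas phase, always with the saddle point and the minima on both sides as optimised at B3LYP-D3(BJ)/def2-SVP, comes to 17.8 kcal/mol at B3LYP-D3(BJ)/def2-SVP, 26.3 kcal/mol at M06-2X/def2-TZVP, 21.2 kcal/mol at PBE0-D3(BJ)/def2-TZVP, 21.9 kcal/mol at ωB97X-D/def2-SVP and 25.9 kcal/mol at ωB97X-D/def2-TZVP.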